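`C[C:9]#[N+:3][O-:4].C1CC1[C:1]#[CH:2]>>C[c:9]1[n:3][o:4][c:1](C2CC2)[cH:2]1`

`C[C:9]#[N+:3][O-:4].COB(OC)[C:1]#[CH:2]>>COB(OC)[c:1]1[o:4][n:3][c:9](C)[cH:2]1`

The two reactions drawn here belong to one class: read from left to right, each is a 1,3-dipolar cycloaddition of a nitrile oxide to an alkyne.

What stays the same in the cyclopropyl member and the dimethoxyboryl member: the nitrile oxide and the alkyne core. In the nitrile oxide, C9 carries a methyl group and is triple-bonded to N3; N3 has the formal plus charge and is bonded to O4, which has the formal minus charge. In the alkyne, C1 is triple-bonded to C2, and C2 is the terminal carbon with its one hydrogen. Both reactions make the same two new bonds: C9-C2 forms and O4-C1 forms. Those close a ring of five atoms: O4, N3, C9, C2 and C1. C9-N3 drops to a double bond and C2-C1 drops to a double bond; as drawn, nothing is cut. The one changed group sits directly on C1, an atom that gains a bond. In the cyclopropyl member it is a three-membered carbon ring joined to C1 through one ring carbon. In the dimethoxyboryl member it is a boron joined to C1 and carrying two methoxy groups. The products are isoxazoles: methyl on C9, hydrogen on C2, and the changed group on C1, next to O4 in the ring.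

Either member's barrier starts from the separated molecules; the kind of energy and the medium stay the same throughout: electronic energy, in the gas phase; no lower barrier is named where the two lie within 1.0 kcal/mol; the geometries come from B3LYP-D3(BJ)/def2-SVP for both levels.

At B3LYP/def2-SVP, the cyclopropyl member has a barrier of 15.9 kcal/mol and the dimethoxyboryl member one of 12.3 kcal/mol: the dimethoxyboryl member has the lower barrier, by 3.6 kcal/mol.

At B3LYP-D3(BJ)/def2-SVP the barrier is 11.2 kcal/mol for the cyclopropyl member and 6.5 kcal/mol for the dimethoxyboryl member; the gap is 4.7 kcal/mol, and the lower barrier is the dimethoxyboryl member's.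

Between B3LYP/def2-SVP and B3LYP-D3(BJ)/def2-SVP the two barriers move by -4.7 kcal/mol (the cyclopropyl member) and -5.8 kcal/mol (the dimethoxyboryl member); with its sign, as the dimethoxyboryl member's barrier less the cyclopropyl member's, the gap reads -3.6 kcal/mol and then -4.7 kcal/mol: a move of 1.1 kcal/mol.

Across 342 counted pairs of 234 reactions in this class, barriers move by 6.2 kcal/mol in the median, gaps by 0.4 kcal/mol, each taken without its sign; in eight of ten pairs the gap moves by 1.0 kcal/mol at most; of the 188 pairs with a called gap at B3LYP/def2-SVP the order is the same at B3LYP-D3(BJ)/def2-SVP for 162, the other way round for none and too close to call for 26; this pair is one of those counted.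

Where a further pair of the class comes in, the gap at B3LYP/def2-SVP carries over to B3LYP-D3(BJ)/def2-SVP as it is, within 1.0 kcal/mol in eight cases of ten; against a gap's 0.4 kcal/mol, a barrier's own median move is 6.2 kcal/mol: twice as much or more; none of these numbers says how accurate either level is.

For this pair the gap's move is 1.1 kcal/mol: beyond the 1.0 kcal/mol that covers eight cases of ten; the pair's order holds: the dimethoxyboryl member has the lower barrier at B3LYP/def2-SVP and at B3LYP-D3(BJ)/def2-SVP.

How often such an estimate holds was counted on some computed cases of the class; for further cases it may hold less often.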